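Look at what sits on the reacting atoms in `NC(=O)[C@@H:6]([C:2]#[CH:3])[O:9][CH:7]=[CH2:8]>>NC(=O)[CH:6]=[C:2]=[CH:3][CH2:8][CH:7]=[O:9]`. C6 is the carbon to watch in the starting material: it carries a primary amide, the ether oxygen O9, one hydrogen and the terminal alkyne, which is attached through C2. It is also the stereocentre as drawn. O9 links C6 to a vinyl group, with C7 the carbon on oxygen and C8 the methylene end. C3 is the terminal alkyne carbon, with its one hydrogen. Walking along the chain gives C3, C2, C6, O9, C7, C8: an alkyne and an alkene joined through one carbon and one oxygen. The two ends of that chain are the carbons that end up bonded to each other.

Now push the arrows as any synthetic chemist would on a napkin. C8-C3 forms, a new carbon-carbon bond between the two chain ends. O9-C6 breaks, so the ether is gone. The oxygen stays on C7, and that pair becomes an aldehyde. C8 becomes a methylene group between the aldehyde carbon and C3. The alkyne becomes an allene running from C6 through C2 to C3, and C6 keeps its hydrogen and its amide. The amide itself takes no part in the bonds that change; it simply rides along on the end of the allene. Starting material and product are isomers, and neither has a ring as drawn. The change is a single step, and at its transition state the reacting atoms form a ring of six atoms, with the amide carbonyl s-cis to the forming C6-C2 double bond. How high is the saddle point between these two structures?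

Energies are electronic, at B3LYP-D3(BJ)/def2-SVP; the barrier is counted from the minimum at the reactant end of the path; each number in a solvent rests on single points at the gas-phase geometries and is set against the gas phase; 0.5 kcal/mol or less counts as about the same. The calculation gives a barrier of 25.3 kcal/mol in the gas phase for this step. For acetonitrile, the conductor-like model raises the barrier by 0.5 kcal/mol; SMD raises it by 0.2 kcal/mol: both count as about the same as in the gas phase. For toluene, the conductor-like model raises the barrier by 0.3 kcal/mol; SMD lowers it by 0.4 kcal/mol: both count as about the same as in the gas phase. Acetonitrile and toluene leave the barrier about where the other does, 0.2 kcal/mol apart, both in the conductor-like model. The charges are IAO charges. The labelled atoms are C2 and C3 of the alkyne, C6 bearing the amide, O9 of the ether, and C7 and C8 of the vinyl group; at them C8-C3 forms, O9-C6 breaks, C7-O9 and C6-C2 rise to double bonds, C8-C7 drops to a single bond and C2-C3 drops from a triple to a double bond. At the transition state the labelled atoms bear about as much charge, signs aside, as at the reactant end of the path. Take 100 steps computed alike whose labelled atoms bear about as much charge, signs aside, at the transition state: acetonitrile in the conductor-like model lowers the barrier in 48 of them, leaves it about the same in 35 and raises it in 17; this step is among the 35 with about the same barrier; in SMD acetonitrile leaves this step's barrier about the same.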